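Which bonds change in the step `C[C@@H:7]([CH:5]=[CH2:4])[O:6][C:3](C(Cl)(Cl)Cl)=[NH:8]>>C/[CH:7]=[CH:5]\[CH2:4][NH:8][C:3](C(Cl)(Cl)Cl)=[O:6]`, and what barrier does the calculation give for it?

N8-C4 has to be made and O6-C7 has to be broken. The step drawn here, read from left to right, is a [3,3]-sigmatropic rearrangement of an allylic imidate to an amide (the Overman type).

The reactant, `[CH2:4]=[CH:5][C@H:7](C)[O:6][C:3](=[NH:8])C(Cl)(Cl)Cl`, has C3 as its imidate carbon: C3 bears the trichloromethyl group, a double bond to N8 and a single bond to O6. N8 carries one hydrogen and has no other substituent. O6 leads on to C7, a stereocentre that bears one hydrogen, a methyl group and the vinyl group made up of C5 and C4. C5 carries one hydrogen, and C4, the terminal carbon of that vinyl group, carries two. The reacting atoms run as a chain in the order N8, C3, O6, C7, C5, C4, and the two ends of this chain, N8 and C4, are the atoms that become bonded. Four further bonds change their order along the chain. C3-O6 rises to a double bond and N8-C3 drops to a single bond. C7-C5 rises to a double bond and C5-C4 drops to a single bond. At the saddle point these six reacting atoms form a ring, and the ring is a chair.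

The product, `C/[CH:7]=[CH:5]\[CH2:4][NH:8][C:3](=[O:6])C(Cl)(Cl)Cl`, is a secondary amide. New in it are the N8-C4 bond, the carbonyl double bond C3-O6 and the alkene double bond C7-C5, drawn cis. N8 now bears C3, C4 and its hydrogen; C4 is a methylene carbon; C7, with its methyl group and one hydrogen, is no longer a stereocentre.

On geometries from B3LYP-D3(BJ)/def2-SVP throughout: electronic energies in the gas phase, with barriers from the reactant at its lowest located minimum. 31.0 kcal/mol at B3LYP-D3(BJ)/def2-SVP, 30.3 kcal/mol at B3LYP-D3(BJ)/def2-TZVP: this step's barrier moves by -0.7 kcal/mol between the two. Of its class 85 steps are computed alike: for them that move has a median of -1.3 kcal/mol, and eight of ten lie between -2.3 kcal/mol and -0.1 kcal/mol: this step lies inside that span. For a next step of this class computed alike: add the class's median to the barrier at B3LYP-D3(BJ)/def2-SVP and allow for 1.2 kcal/mol: so near the sum came to the barrier at B3LYP-D3(BJ)/def2-TZVP in eight of ten or more of these steps. For this step too the sum came within the allowance: 29.7 kcal/mol, 0.6 kcal/mol from its barrier at B3LYP-D3(BJ)/def2-TZVP. This step's barrier is better taken from ωB97M-V/def2-TZVP, which on the same geometries gives 37.4 kcal/mol.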